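Note to self, groups on and next to the reacting atoms, straight off the drawing: `[H]/N=C\[C:9](=[O:1])[CH:8](C)[CH:5]=O>>[H]/N=C\[C:9]([O:1][CH:5]=O)=[CH:8]\C`. What is called its class here: steps of two public data sets, computed anew, whose bonds form, break and change in order between the same elements and in the same pattern as this one's.

Start at C9, a ketone carbon doubly bonded to O1. On one side of it sits an imine carbon, which bears one hydrogen and is doubly bonded to a nitrogen carrying a hydrogen of its own. That imine group is drawn the same on both sides of the arrow, attached to C9 throughout. On the other side of C9 sits C8, a saturated carbon with one hydrogen and a methyl group. C8 also holds C5, the carbon of an aldehyde group, with its own hydrogen and its doubly bonded oxygen. So C8 stands between two carbonyl carbons, C9 and C5. O1 and C5 are linked through C9 and C8, and those four atoms are the ones to watch.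

Now the changes, bond by bond. C8-C5 breaks. C5-O1 forms. C9-O1 drops to a single bond. C8-C9 rises to a double bond. At the saddle point the reacting atoms C5, O1, C9 and C8 form a ring of four atoms. The methyl group, the hydrogen on C8, and the hydrogen and oxygen on C5 stay attached to the same atoms as in the reactant.

The product is the formate ester of an enol: O1 now bears the formyl group, and C9 bears O1, the imine carbon and a double bond to C8, which carries the methyl group and one hydrogen.

The geometries come from B3LYP-D3(BJ)/def2-SVP; the barriers, electronic energies in the gas phase, count from the minimum at the reactant end of the path. This step's barrier reads 49.5 kcal/mol at M06-2X/def2-TZVP and 49.5 kcal/mol at ωB97M-V/def2-TZVP, a move by 0.0 kcal/mol. For that change the class's median is -0.4 kcal/mol over 241 steps computed alike; eight of ten lie between -1.3 kcal/mol and +0.7 kcal/mol; this step lies inside that span. A small median move, -0.4 kcal/mol: what counts on a next step of this class computed alike is the allowance, 1.1 kcal/mol around the barrier at M06-2X/def2-TZVP with the median added: it held in eight of ten or more of these steps. For this step the sum is 49.1 kcal/mol and the barrier at ωB97M-V/def2-TZVP 49.5 kcal/mol: 0.4 kcal/mol apart, within the allowance; with nothing added the two barriers lie 0.0 kcal/mol apart; this step is one of the 241 steps counted.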